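`[cH:9]1[cH:8][n:7][n:1][cH:5][n:4]1.C[C:3](C)=[CH2:11]`

When one methyl group on the alkene carbon C3 gives way to a methylthio group, what changes at the transition state of the addition to a six-membered ring? The methyl member is the reaction `[cH:9]1[cH:8][n:7][n:1][cH:5][n:4]1.C[C:3](C)=[CH2:11]>>C[C:3]1(C)[C@H:8]2[CH:9]=[N:4][C@H:5]([N:1]=[N:7]2)[CH2:11]1`, in which the ring `[cH:9]1[cH:8][n:7][n:1][cH:5][n:4]1` meets the alkene `[CH2:11]=[C:3](C)C`. The methylthio member has the same ring and the alkene `[CH2:11]=[C:3](C)SC`. In each member two bonds form, C8-C3 and C5-C11, and C8 and C5 are the ring atoms that take them. The drawn product has N7-N1 and C9-N4 as double bonds, and the alkene's C3-C11 double bond has become a single bond. The varied group sits directly on C3, an atom that gains a bond. C11, the methylene end of the alkene, is its neighbour and carries no varied group.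

Two questions stand open. Does the exchange alter the barrier? And does it touch both new bonds alike, or one of them chiefly?

The level is ωB97M-V/def2-TZVP//B3LYP-D3(BJ)/def2-SVP in the gas phase and the energies are given in electronic energy, unless something else is named; a barrier is counted from the separated molecules. As to the barrier, from the methyl member to the methylthio member the barrier in electronic energy above the separated molecules at ωB97M-V/def2-TZVP//B3LYP-D3(BJ)/def2-SVP in the gas phase goes up by 2.1 kcal/mol, from 20.5 kcal/mol to 22.6 kcal/mol.

Each transition state can now be taken bond by bond. The bond orders are of Wiberg's kind, in the IAO basis, at B3LYP-D3(BJ)/def2-SVP. The exchanged group stands on C3. The bond to examine next is C8-C3, which forms at that very atom. For this bond, the share of its change in bond order that C8-C3 has made at the transition state of the methylthio member, 28%, is smaller than that at the transition state of the methyl member, 36%. The partner bond C5-C11 closes at the methylene end. Here the share of its change in bond order that C5-C11 has made at the transition state of the methyl member, 47%, is smaller than that at the transition state of the methylthio member, 55%. Within the methylthio member, at the transition state of the methylthio member, C8-C3 is less advanced than C5-C11.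

What of the mean over the two forming bonds? The mean share of their change in bond order that the two forming bonds have made at the transition state of the methyl member, 41%, and that at the transition state of the methylthio member, 42%, are about the same. How evenly do they change? The synchronicity at the transition state of the methyl member, 0.87, is larger than that at the transition state of the methylthio member, 0.68. And where does the saddle point stand on the path? The transition state is central in both members.

The finished products come next, and for them the reaction energy in electronic energy between the separate, relaxed molecules of the two sides at ωB97M-V/def2-TZVP//B3LYP-D3(BJ)/def2-SVP in the gas phase for the methyl member, -17.8 kcal/mol, is lower than that for the methylthio member, -14.4 kcal/mol. Finally, for the barriers, the barrier in electronic energy above the separated molecules at B3LYP-D3(BJ)/def2-SVP in the gas phase for the methyl member, 16.8 kcal/mol, and that for the methylthio member, 17.3 kcal/mol, are about the same.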